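The bonds to be made and broken are read from the atom labels of the reaction as drawn: `N#Cc1c(c2c(c(C(N)=O)c(s2)Nc2ccccc2)nc1N[C:8](=[O:9])[O:5][C:7]([CH3:2])(C)C)-c1ccccc1>>[CH2:2]=[C:7](C)C.N#Cc1c(c2sc(Nc3ccccc3)c(c2nc1N[C:8]([OH:9])=[O:5])C(=O)N)-c1ccccc1`. O9-H2 forms, C7-O5 breaks and C2-H2 breaks. The reaction is a loss of isobutene from a tert-butyl carbamate. The drawn structures also show changes among the heavy atoms: C8-O9 becomes a single bond, O5-C8 becomes double, and C7-C2 becomes double.

H2 is bonded to C2 in the reactant and to O9 in the product. The atoms involved make up one chain, running through C2, C7, O5, C8 and O9. C7 carries two methyl groups besides C2. C8 carries a nitrogen that bears one hydrogen and joins the carbamate to the fused ring system. The ring carbon at that nitrogen lies between the ring nitrogen and the carbon bearing the cyano group. The fused system also carries a phenyl group, a phenylamino group and a carboxamide group, and the second product keeps all of these, with C8 now bearing O5 and O9, and the former H2 on O9.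

This leaves several questions open. How far apart are C7 and O5 at the saddle point? Does H2 sit nearer to C2 or to O9 there? How far have the bonds around C8 and the C7-C2 bond changed? How high is the barrier, and how do the two sides of the step compare in energy?

In the reactant the calculation gives C7-O5 at 1.47 Å at the path's start and a C2-H2 distance of 1.09 Å at the start of the path. The optimised transition state has O9-H2 at 1.42 Å and C7-O5 at 2.23 Å and C2-H2 at 1.25 Å. For H2, the product has an O9-H2 separation of 0.98 Å at the path's end.

The same questions can be put in terms of bonding, and here GFN2-xTB gave the Wiberg bond orders. Among the three bonds that form or break, the calculation reports a bond order of 0.27 for O9-H2 at the saddle point, a bond order of 0.17 for C7-O5 and a bond order of 0.55 for C2-H2. In the heavy-atom chain around C8, the same structure has a bond order of 1.39 for C8-O9 and a bond order of 1.46 for O5-C8. On the other side of O5, it has a bond order of 1.36 for C7-C2.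

Now the energy of the step. For these figures, values are gas-phase free energy (298 K and 1 atm, low modes treated after Grimme), measured from the path's first minimum. The energies and structures stem from OrbMol v2, a neural network potential. The potential was built to copy ωB97M-V/def2-TZVPD. A small network trained on like steps at the potential's target DFT level corrected each electronic energy. The climb to the saddle point comes out as an activation barrier of 36.6 kcal/mol. The balance of the step is a 10.0 kcal/mol reaction energy, from start to end of the path, the products lying together as one complex. One starting conformer underlies the barrier. Thermal terms were taken from the potential without the correction.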